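`C[S:8]C.CCC[C@@H:2](C)[Cl:9]`

Two bonds are at issue and nothing else: S8-C2 has to form and C2-Cl9 has to break. The reaction as drawn is `C[S:8]C.CCC[C@@H:2](C)[Cl:9]>>CCC[C@H:2](C)[S+:8](C)C.[Cl-:9]`. As drawn, from left to right, this step is a bimolecular alkylation of a sulfide by an alkyl halide to a sulfonium salt.

Take the reactants one at a time, and trust only what the drawing shows. In `C[S:8]C`, the sulfur S8 carries two methyl groups and no charge. In `CCC[C@@H:2](C)[Cl:9]`, the carbon C2 carries four different groups: a hydrogen, a methyl group, a propyl chain and the chlorine Cl9. C2 is the one carbon that the two bonds share. On the other side stand `CCC[C@H:2](C)[S+:8](C)C`, where S8 carries three carbon groups and a formal positive charge, and `[Cl-:9]`, the chloride ion, with Cl9 on its own. The methyl groups on S8 and the propyl chain on C2 come through unchanged as drawn. What the drawing cannot say is where along the way the atoms stand, or what the passage costs.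

Any number needs its terms: energies are given in electronic energy at B3LYP-D3(BJ)/ma-def2-SVP (with p functions on hydrogen) in a conductor-like polarizable continuum model of acetonitrile, unless something else is named, and a barrier is counted from the complex of the two partners; the geometries were optimised in that medium too. Likewise, the bond orders are of Wiberg's kind, in the IAO basis and the charges are IAO charges.

Now look at C2 and its two neighbours, S8 and Cl9: how far does each stand from C2? At 24% of the stretch of the path in which the bonds change the electronic energy at B3LYP-D3(BJ)/ma-def2-SVP (with p functions on hydrogen) in a conductor-like polarizable continuum model of acetonitrile is 13.8 kcal/mol above the complex of the two partners, with S8-C2 at 2.94 Å (bond order 0.09), C2-Cl9 at 2.31 Å (0.59).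

Where, then, does the transition state lie? The transition state lies at 45% of the stretch of the path in which the bonds change. And by bond order, how far along is it? The two forming and breaking bonds have made 48% of their change in bond order at the transition state, on average: by that measure (under 40% early, over 60% late) it is central; where it lies on the way, in per cent of the stretch, is another measure.

How high is the saddle point? The calculation gives a 16.8 kcal/mol barrier in electronic energy above the complex of the two partners at B3LYP-D3(BJ)/ma-def2-SVP (with p functions on hydrogen) in a conductor-like polarizable continuum model of acetonitrile. Beside it stands a 25.5 kcal/mol barrier in electronic energy above the complex of the two partners at ωB97M-V/def2-TZVP//B3LYP-D3(BJ)/ma-def2-SVP (with p functions on hydrogen) in a conductor-like polarizable continuum model of acetonitrile.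

Do S8-C2 and C2-Cl9 change together, or one after the other? Along the path S8-C2 lags behind C2-Cl9. Can that claim be pinned down on each bond? C2-Cl9 reaches half of its change at 35% of the stretch of the path in which the bonds change, while S8-C2 reaches half of its change at 60% of that stretch. Along the path the bonds change in one stage.

One more check on S8 and Cl9: where do they stand from C2 on the other side of the saddle point? At 98% of the stretch of the path in which the bonds change the electronic energy at B3LYP-D3(BJ)/ma-def2-SVP (with p functions on hydrogen) in a conductor-like polarizable continuum model of acetonitrile is 2.4 kcal/mol above the complex of the two partners, with S8-C2 at 2.06 Å (bond order 0.82), C2-Cl9 at 3.13 Å (0.02). Even so, at 98% of that stretch the path is not yet at its end: the energy there lies 8.8 kcal/mol above the minimum at the product end of the path. The calculation finds a reaction energy in electronic energy between the minima at the two ends of the path at B3LYP-D3(BJ)/ma-def2-SVP (with p functions on hydrogen) in a conductor-like polarizable continuum model of acetonitrile that comes to -6.4 kcal/mol.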